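On the azimine `CC(=O)[N-:3]/[N+:6](C)=[N:4]/C`, the terminal nitrogen N3 bears an acetyl group and the formal negative charge, the central nitrogen N6 bears a methyl group and the formal positive charge, and the other terminal nitrogen N4 bears a methyl group and is joined to N6 by a double bond. On the alkene `CC(=O)O[CH:8]=[CH2:7]`, C8 bears an acetoxy group through its oxygen atom and one hydrogen, while C7 is a methylene end. The two molecules combine to give `CC(=O)O[C@H:8]1[N:4](C)[N:6](C)[N:3](C(C)=O)[CH2:7]1`. As drawn, from left to right, this step is a 1,3-dipolar cycloaddition of an azimine to an alkene. The product is a saturated five-membered ring of three nitrogen atoms and two carbon atoms, and it carries no formal charges. The new bond N4-C8 joins the methyl-bearing terminal nitrogen to the acetoxy-bearing carbon. The new bond N3-C7 joins the acetyl-bearing terminal nitrogen to the methylene end. N4-N6 drops to a single bond, and C8-C7 drops to a single bond; neither of these breaks. In the product, C8 is a stereocentre with one configuration as drawn, its four substituents being hydrogen, the acetoxy oxygen, N4 and C7.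

By reaction energy is meant the difference between the separate, relaxed molecules of the two sides; one set of geometries, optimised at B3LYP-D3(BJ)/def2-SVP, serves both levels; all energies are electronic energies in the gas phase. For this step the calculation gives a reaction energy of -53.1 kcal/mol at M06-2X/def2-TZVP and of -55.5 kcal/mol at ωB97M-V/def2-TZVP: a shift of -2.4 kcal/mol. For this class (232 counted steps), the median shift is -2.1 kcal/mol and eight of ten fall between -2.6 kcal/mol and -1.2 kcal/mol; among those counted, this step lies inside that span. Given a further step of the class, take 2.1 kcal/mol off the value at M06-2X/def2-TZVP, and the result estimates that step's reaction energy at ωB97M-V/def2-TZVP, allowing 0.9 kcal/mol, that span's farthest reach from its median; what the margin covers is the shift's spread among the counted steps, not the error of either level. This step by the rule: -53.1 kcal/mol less 2.1 kcal/mol comes to -55.2 kcal/mol; at ωB97M-V/def2-TZVP the calculation gives -55.5 kcal/mol; the two values lie 0.3 kcal/mol apart, inside the margin.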